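How high is the barrier of this step, and how much does that number depend on the level of theory?

Let us start with the bonds to be made and broken, in the step as drawn: `Fc1c(F)c(F)c([N:6]=[N+:3]=[N-:8])c(F)c1F.C[C:1]#[CH:4]>>C[c:1]1[n:6](-c2c(F)c(F)c(F)c(F)c2F)[n:3][n:8][cH:4]1`. Two bonds form, N6-C1 and N8-C4, and no bond is drawn as broken outright. Read the labels with care. N6 is the nitrogen that carries the ring with five fluorines, N3 is the middle nitrogen, and N8 is the terminal one. C1 is the alkyne carbon that carries the methyl group, and C4 is the alkyne carbon that carries hydrogen. So the methyl-bearing carbon ends up bonded to the aryl-bearing nitrogen, and the other alkyne carbon to the terminal nitrogen. C1-C4 and N3-N8 remain in the product as ring bonds, and the new ring has five atoms: C1, N6, N3, N8 and C4. The azide carries a formal plus on N3 and a formal minus on N8, and the product carries no formal charge.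

As drawn, from left to right, this step is a 1,3-dipolar cycloaddition of an azide to an alkyne.

The saddle point of this step and the minima on both sides were optimised at B3LYP-D3(BJ)/def2-SVP. Every other level here is a single point on those structures. How high is the saddle point above the separated molecules at the geometry's own level? What does each of the other levels give for the same structures? And how far does each of those barriers stand from the first one?

Unless the sentence names something else, read every energy as electronic energy at B3LYP-D3(BJ)/def2-SVP in the gas phase and every barrier as measured from the separated molecules. For the geometry's own level, the calculation gives an 11.8 kcal/mol barrier at B3LYP-D3(BJ)/def2-SVP in the gas phase, in electronic energy, above the separated molecules. The single point with the same basis set has a 17.7 kcal/mol barrier at B3LYP/def2-SVP//B3LYP-D3(BJ)/def2-SVP in the gas phase, in electronic energy, above the separated molecules. Then come the levels with other basis sets. The first of them has a 14.9 kcal/mol barrier at PBE0-D3(BJ)/def2-TZVP//B3LYP-D3(BJ)/def2-SVP in the gas phase, in electronic energy, above the separated molecules. Next stands a 17.9 kcal/mol barrier at ωB97M-V/def2-TZVP//B3LYP-D3(BJ)/def2-SVP in the gas phase, in electronic energy, above the separated molecules. The remaining level has a 17.3 kcal/mol barrier at ωB97X-D/6-311+G(d,p)//B3LYP-D3(BJ)/def2-SVP in the gas phase, in electronic energy, above the separated molecules.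

Now the product side of the path, in the same order of levels. The geometry's own level has a -69.9 kcal/mol reaction energy at B3LYP-D3(BJ)/def2-SVP in the gas phase, in electronic energy, between the separate, relaxed molecules of the two sides. The single point with the same basis set has a -63.5 kcal/mol reaction energy at B3LYP/def2-SVP//B3LYP-D3(BJ)/def2-SVP in the gas phase, in electronic energy, between the separate, relaxed molecules of the two sides. After it stands a -73.1 kcal/mol reaction energy at PBE0-D3(BJ)/def2-TZVP//B3LYP-D3(BJ)/def2-SVP in the gas phase, in electronic energy, between the separate, relaxed molecules of the two sides. The next single point has a -70.9 kcal/mol reaction energy at ωB97M-V/def2-TZVP//B3LYP-D3(BJ)/def2-SVP in the gas phase, in electronic energy, between the separate, relaxed molecules of the two sides. The remaining one has a -71.9 kcal/mol reaction energy at ωB97X-D/6-311+G(d,p)//B3LYP-D3(BJ)/def2-SVP in the gas phase, in electronic energy, between the separate, relaxed molecules of the two sides.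

Back to the saddle point, and to the distance of each single point from the geometry's own level, again in the same order. For the single point with the same basis set, from B3LYP-D3(BJ)/def2-SVP to B3LYP/def2-SVP//B3LYP-D3(BJ)/def2-SVP the barrier, counted from the separated molecules, rises by 5.9 kcal/mol; both barriers are in electronic energy in the gas phase. For the second single point, from B3LYP-D3(BJ)/def2-SVP to PBE0-D3(BJ)/def2-TZVP//B3LYP-D3(BJ)/def2-SVP the barrier, counted from the separated molecules, rises by 3.1 kcal/mol; both barriers are in electronic energy in the gas phase. For the third, from B3LYP-D3(BJ)/def2-SVP to ωB97M-V/def2-TZVP//B3LYP-D3(BJ)/def2-SVP the barrier, counted from the separated molecules, rises by 6.1 kcal/mol; both barriers are in electronic energy in the gas phase. And for the remaining one, from B3LYP-D3(BJ)/def2-SVP to ωB97X-D/6-311+G(d,p)//B3LYP-D3(BJ)/def2-SVP the barrier, counted from the separated molecules, rises by 5.5 kcal/mol; both barriers are in electronic energy in the gas phase.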